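The ring of reacting atoms at the saddle point of `CS(=O)(=O)[N:3]=[N+:5]=[N-:9].COC[CH:7]=[C:1](C)C>>COC[C@@H:7]1[N:9]=[N:5][N:3](S(C)(=O)=O)[C:1]1(C)C` holds five atoms: N3, N5, N9, C7 and C1. The step drawn here, read from left to right, is a 1,3-dipolar cycloaddition of an azide to an alkene.

The azide partner is methanesulfonyl azide. Its chain of three nitrogens runs N3, N5, N9. N3 carries the methanesulfonyl group through a nitrogen-sulfur bond, and the sulfur of that group bears two doubly bonded oxygens and a methyl group. N5, in the middle of the chain, bears the formal positive charge. N9, at the end of the chain, bears the formal negative charge and has no substituent. The alkene partner is an open chain with a single carbon-carbon double bond, C1-C7. C1 bears two methyl groups and no hydrogen. C7 bears one hydrogen and a methoxymethyl group, and the ether oxygen of that group stands two bonds away from C7.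

Each end of the azide chain meets one end of the alkene. N3-C1 forms, joining the nitrogen that bears the sulfonyl group to the carbon that bears the two methyl groups. N9-C7 forms, joining the unsubstituted end of the azide to the carbon that bears the methoxymethyl group. These are the two new bonds of the step. N3-N5 drops to a single bond, and C1-C7 drops to a single bond. N5-N9 is drawn as a double bond on both sides of the reaction. Nothing is drawn as breaking: the three nitrogens stay linked in a row, and C1 stays joined to C7.

The product is a triazoline, whose ring runs from N3 through N5, N9, C7 and C1 back to N3. In it, N3 has three single bonds, to sulfur, N5 and C1. The formal charges of the azide are gone from the drawn product. C1 now carries four carbon or nitrogen neighbours: N3, C7 and the two methyl groups. C7 carries N9, C1, its hydrogen and the methoxymethyl group, and it is the one stereocentre of the product, drawn with a single configuration.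

Energies are electronic, at B3LYP-D3(BJ)/def2-SVP in the gas phase, counted from the complex of the two partners; how far a bond has come means the share made of its change in Wiberg bond order between the path's two ends. The barrier comes to 18.4 kcal/mol, the reaction energy to -21.4 kcal/mol. The saddle point has N3-C1 at 2.28 Å (bond order 0.22) and N9-C7 at 2.14 Å (bond order 0.36). 30%: so far, on the mean, the two forming bonds have come at the saddle point; over 434 steps of the class, computed alike, the median is 35%, and the middle eight tenths run from 26% to 39%: this step lies inside that span. Halved at the median of their reaction energies, -21.0 kcal/mol, these steps show a median of 34% at the saddle points of the more downhill half and of 37% in the other half: in this class the bonds have come less far at the saddle points of the more downhill steps; this step is of the more downhill half. Its class beside two others computed alike, in the order of their median reaction energies; each gives that median and the median of how far the bonds have come at the saddle points: an intramolecular Diels-Alder reaction, 166 steps: -36.3 kcal/mol, 35%; this step's class, 434 steps: -21.0 kcal/mol, 35%; a four-electron ring opening of a 1-azetine, 284 steps: -6.2 kcal/mol, 46%. A next step of this step's class has 9 points to allow for around the class's median: eight of ten or more of its steps keep within that; less far the more downhill that next step is.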